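How high is the barrier for `CO[C@@:3]1(CC#N)[CH:2]=[CH:9][C:1]1=O>>CO/[C:3](CC#N)=[CH:2]\[CH:9]=[C:1]=O`, and what does the top of the path look like?

The forecaster's first thought was that the four-membered ring would open in one concerted conrotatory motion. Let us read the drawing alongside that thought, one atom at a time. The drawn ring has four carbons. C1 bears the carbonyl oxygen, and C3 bears the methoxy group and the cyanomethyl group. On the right of the arrow, C1 has become the central carbon of the ketene unit, and C3 is the end of a new carbon-carbon double bond. C1-C3 breaks, C2-C3 rises to a double bond, C1-C9 rises to a double bond, and C9-C2 drops to a single bond.

As drawn, from left to right, this step is an electrocyclic ring opening of a cyclobutenone to a vinylketene.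

Now follow the forecaster's path toward a barrier. The forecaster inferred from the drawn product that the methoxy group would turn inward as the ring opened. It reasoned that an oxygen lone pair turning inward would meet the developing pi system with repulsion. The forecaster concluded that this sense of rotation would carry a penalty, and it expected a barrier above the range of a plain cyclobutenone opening. Release of the ring and the stabilising ketene should still keep the climb within reach.

The breaking bond came next. The forecaster pictured that bond as already long at the top because the ring would have to open substantially before the twist could deliver overlap. The carbonyl at C1 should ease the release of that end, and the push of the oxygen on C3 should weaken the bond too. The forecaster expected a stretched bond that would still be short of severed. The forecaster judged that the reaction would be not strongly exothermic, so it reasoned that the transition state would lie near the middle of the path.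

Now let us turn to the calculation, beginning with the height of the climb.

What follows is electronic energy at ωB97M-V/def2-TZVP on geometries from B3LYP-D3(BJ)/def2-SVP in the gas phase wherever nothing else is named, with each barrier counted from the reactant at its lowest located minimum. For this ring opening the calculation gives a barrier in electronic energy above the reactant at its lowest located minimum at ωB97M-V/def2-TZVP//B3LYP-D3(BJ)/def2-SVP in the gas phase that comes to 36.3 kcal/mol. The blind forecast of 32.0 kcal/mol for the barrier in electronic energy above the reactant at its lowest located minimum at ωB97M-V/def2-TZVP//B3LYP-D3(BJ)/def2-SVP in the gas phase lies 4.3 kcal/mol under the calculated value. Across the whole step there is a -4.8 kcal/mol reaction energy in electronic energy between the separate, relaxed molecules of the two sides at ωB97M-V/def2-TZVP//B3LYP-D3(BJ)/def2-SVP in the gas phase.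

The top of the path is a true saddle point, with a single imaginary frequency of 688i cm-1. Now look at the ring bond itself: the optimised structures have a C1-C3 distance of 1.59 Å at the reactant end of the path and a C1-C3 distance of 2.11 Å at the transition state. The forecast of 2.10 Å for C1-C3 is 0.01 Å shorter than the calculated value and counts as a hit.

You also asked what the top looks like, and for that we need bond orders. By bond order is meant the Wiberg bond order in the IAO basis, by charge the IAO charge, at B3LYP-D3(BJ)/def2-SVP. The ring bond stands as C1-C3 with a bond order of 0.39 at the transition state, and C1-C3 has covered 58% of the way to its product bond order. The remaining bonds of the carbon chain appear as C1-C9 with a bond order of 1.33, C2-C3 with a bond order of 1.26 and C9-C2 with a bond order of 1.42. Along the path the bonds change in one stage. On the position of the transition state: the blind forecast that the transition state would be central holds: the saddle point is central.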